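Look at what sits on the reacting atoms in `[CH:1]#[N+:8][NH-:6].Fc1cc(F)cc([C:2]#[N:7])c1>>Fc1cc(F)cc(-[c:2]2[nH:6][n:8][cH:1][n:7]2)c1`: you find one hydrogen on C1, one hydrogen on N6, a difluorophenyl ring on C2, and on N7 nothing beyond its triple bond to C2. As drawn, from left to right, this step is a 1,3-dipolar cycloaddition of a nitrile imine to a nitrile.

What is the first molecule? You can read `[CH:1]#[N+:8][NH-:6]` as a chain of three heavy atoms. C1 is joined by a triple bond to N8, which carries a formal positive charge. N8 is joined by a single bond to N6, which carries a formal negative charge.

And the second molecule? In `Fc1cc(F)cc([C:2]#[N:7])c1` you have a benzene ring that bears a cyano group, made up of C2 and N7. The two ring carbons next to the one bearing this group each carry a hydrogen. The two fluorine atoms stand meta to the cyano group, one on either side of the ring.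

Which bonds must change? Take the new ones: C1-N7 forms between the carbon end of the chain and the nitrogen of the cyano group, and N6-C2 forms between the nitrogen end of the chain and the carbon of the cyano group. What becomes of the two triple bonds? If you draw the product with alternating bonds, C1-N8 drops to a double bond, and N7-C2 drops to a double bond as well.

What is new in `Fc1cc(F)cc(-[c:2]2[n:7][cH:1][n:8][nH:6]2)c1`? You now have a five-membered ring with no formal charges, in which C1 and N6 each still bear their hydrogen, C2 bears the difluorophenyl ring, and N7 bears no hydrogen.

Gas phase, electronic energies, barriers from the separated molecules; the geometries come from B3LYP-D3(BJ)/def2-SVP. The barrier of this step: 5.6 kcal/mol at B3LYP-D3(BJ)/def2-SVP; 8.2 kcal/mol at B3LYP-D3(BJ)/def2-TZVP; the move, +2.6 kcal/mol. Its class, 32 steps computed alike, has a median of +3.3 kcal/mol for that change, with eight of ten from +2.6 kcal/mol to +4.2 kcal/mol: this step lies at the lower edge of that span. The barrier at B3LYP-D3(BJ)/def2-SVP with the class's median added came within 0.9 kcal/mol of the barrier at B3LYP-D3(BJ)/def2-TZVP in eight of ten or more of these steps: allow for as much on a next step of the class. On this step itself 5.6 kcal/mol with the median added gives 8.9 kcal/mol, 0.7 kcal/mol from the 8.2 kcal/mol at B3LYP-D3(BJ)/def2-TZVP: within that allowance; with nothing added the two barriers lie 2.6 kcal/mol apart; this step is one of the 32 steps counted.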